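The azide `N#CC[N:1]=[N+:8]=[N-:9]` has a methylene group on N1, and that methylene carries a cyano group; N8 is bonded to N1 and to N9, with a formal plus charge on N8 and a formal minus charge on N9. The alkyne `c1ccc([C:4]#[CH:6])nc1` has a pyridine ring on C4, attached through the ring carbon next to the ring nitrogen, and C6 at the other end of the triple bond carries one hydrogen. The product is `N#CC[n:1]1[n:8][n:9][c:4](-c2ccccn2)[cH:6]1`. The step drawn here, read from left to right, is a 1,3-dipolar cycloaddition of an azide to an alkyne.

N1-C6 is a new bond, joining the nitrogen that bears the cyanomethyl group to the alkyne carbon with the hydrogen. N9-C4 is the other new bond, joining the end nitrogen of the azide to the alkyne carbon that bears the pyridine ring. The product holds a five-membered ring of three nitrogens and two carbons, and it is drawn with no formal charges. No bond is gone on the product side. C6-C4, a triple bond in the alkyne, is a ring bond in the product, and N8-N9, drawn double in the azide, is a ring bond as well.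

Each reaction energy is taken between the separate, relaxed molecules of the two sides; the geometries come from B3LYP-D3(BJ)/def2-SVP and stay the same at both levels; the energies are electronic, in the gas phase. This step's reaction energy reads -79.5 kcal/mol at B3LYP-D3(BJ)/def2-SVP and -70.8 kcal/mol at B3LYP-D3(BJ)/def2-TZVP: a shift of +8.7 kcal/mol. In this class, with 427 steps counted, shifts run from +7.1 kcal/mol to +9.3 kcal/mol in eight cases of ten, with a median of +8.2 kcal/mol; this step, one of those counted, lies inside that span. As to a further step of the class, the estimate of the reaction energy at B3LYP-D3(BJ)/def2-TZVP is the value at B3LYP-D3(BJ)/def2-SVP plus 8.2 kcal/mol, with a margin of 1.1 kcal/mol, that span's farthest reach from its median; it is the shift's spread that the margin measures: how near either level comes to the true value is another matter. This step by the rule: -79.5 kcal/mol plus 8.2 kcal/mol comes to -71.3 kcal/mol, against -70.8 kcal/mol at B3LYP-D3(BJ)/def2-TZVP, 0.5 kcal/mol away, inside the margin.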